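`N[C:8]1(/[C:7]([OH:5])=[CH:4]\O)CC1`

I start with the ring in which bonds form and break. It has three atoms: C8, C7 and C4. C8 is the cyclopropane carbon that carries the amino group. C7 is the alkene carbon with the hydroxyl oxygen O5. C4 is the other alkene carbon, and it holds a hydroxyl group of its own and one hydrogen.

The reactant is `N[C:8]1(/[C:7]([OH:5])=[CH:4]\O)CC1`. The product is `[H]/[O+:5]=[C-:7]/[CH:4](O)[C:8]1(N)CC1`. I compare them atom by atom. In the reactant C8 is bonded to C7. In the product C8 is bonded to C4. So C8-C4 forms and C8-C7 breaks. The aminocyclopropyl group moves from one alkene carbon to its neighbour. The cyclopropane itself stays closed on both sides of the arrow. The amino group stays on C8.

What is left at C7? In the product it is drawn with a negative formal charge. O5 is drawn with a positive one, and a double bond joins the two, while C7-C4 drops from a double to a single bond. C7 now has only two neighbours, O5 and C4. C4 has four: its hydrogen, its hydroxyl oxygen, C7 and C8.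

My questions are these. How high is the barrier for this shift? Where on the path does the transition state lie? Do C8-C7 and C8-C4 change together or one after the other? Is there any stop on the way?

I need my conventions fixed now. For bonding, by bond order is meant the Wiberg bond order in the IAO basis, by charge the IAO charge. For energies, unless something else is named, an energy here is an electronic energy at B3LYP-D3(BJ)/def2-SVP in the gas phase, and a barrier is counted from the minimum at the reactant end of the path.

I walk the path from the reactant end. I watch C8 and its two partners in the ring. The calculation gives a point near the start of the stretch: at 5% of the stretch of the path in which the bonds change the electronic energy at B3LYP-D3(BJ)/def2-SVP in the gas phase is 36.2 kcal/mol above the minimum at the reactant end of the path, with C8-C4 at 2.23 Å (bond order 0.05), C8-C7 at 1.57 Å (0.92).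

Next I look for the top. On its place the calculation gives that the transition state lies at 51% of the stretch of the path in which the bonds change. By its own measure, judged by how far the bond changes have come, the transition state is central.

Now the sequence question. I ask it at the saddle point, where C8 sits between C7 and C4. The calculation finds that at the transition state, C8-C7 and C8-C4 are about equally far along. For the new bond, C8-C4 reaches half of its change at 51% of the stretch of the path in which the bonds change. For the old one, C8-C7 reaches half of its change at 48% of that stretch.

Is there a stop on the way? According to the calculation, the path has a single stage.

I move on past the top. I look again at the same two distances from C8. There the calculation gives this: at 75% of the stretch of the path in which the bonds change the electronic energy at B3LYP-D3(BJ)/def2-SVP in the gas phase is 61.5 kcal/mol above the minimum at the reactant end of the path, with C8-C4 at 1.68 Å (bond order 0.75), C8-C7 at 2.06 Å (0.21).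

The height question remains. For the path itself the calculation gives a barrier of 68.5 kcal/mol in electronic energy above the minimum at the reactant end of the path at B3LYP-D3(BJ)/def2-SVP in the gas phase. On the same geometry the second method gives a barrier of 64.7 kcal/mol in electronic energy above the minimum at the reactant end of the path at ωB97M-V/def2-TZVP//B3LYP-D3(BJ)/def2-SVP in the gas phase.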